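Start with the drawing and nothing more. The cyclopropyl member is `C[N+:6](C)([O-:1])[CH2:5][C:2]#[C:9]C1CC1>>C[N:6](C)[O:1][C:9](C1CC1)=[C:2]=[CH2:5]`. The cyclopentyl member starts from `C[N+:6](C)([O-:1])[CH2:5][C:2]#[C:9]C1CCCC1`, and the two molecules differ in the ring on C9 and in nothing else. That carbon is one end of the triple bond. In the step as drawn, C9-O1 forms, C5-N6 breaks, O1 stays bonded to N6, C2-C9 drops from a triple to a double bond, and C2-C5 rises to a double bond. The varied ring sits directly on an atom that gains a bond, and C5, the atom that loses one, stands two bonds away from C9.

What has to be known? Does exchanging the ring touch the barrier at all? If it does, does the exchange show up only in C9-O1, or at C5-N6 as well? And where does each step end?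

The level is ωB97M-V/def2-TZVP//B3LYP-D3(BJ)/def2-SVP in the gas phase, the energies are given in electronic energy and a barrier is counted from the reactant at its lowest located minimum, unless something else is named. The barrier comes up for inspection straight away: in the calculation, from the cyclopentyl member to the cyclopropyl member the barrier in electronic energy above the reactant at its lowest located minimum at ωB97M-V/def2-TZVP//B3LYP-D3(BJ)/def2-SVP in the gas phase goes up by 1.9 kcal/mol, from 22.5 kcal/mol to 24.4 kcal/mol.

A gap between two barriers leaves the saddle points still to be inspected, one bond at a time. Begin with the bond on the atom that carries the ring: how long is C9-O1 in each? C9-O1 at the transition state of the cyclopentyl member, 2.19 Å, is longer than that bond at the transition state of the cyclopropyl member, 2.11 Å. How long is C5-N6, the bond at the other end of the chain? C5-N6 at the transition state of the cyclopentyl member, 2.00 Å, is shorter than that bond at the transition state of the cyclopropyl member, 2.10 Å.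

Distances are one measure, bond orders a second, and a sceptic wants both. The bond orders are of Wiberg's kind, in the IAO basis, at B3LYP-D3(BJ)/def2-SVP. How far have the two bonds come between them? The mean share of their change in bond order that the two forming and breaking bonds have made at the transition state of the cyclopentyl member, 35%, is smaller than that at the transition state of the cyclopropyl member, 42%. Which bond is further along inside each member? At the transition state of the cyclopropyl member, C9-O1 is less advanced than C5-N6, and at the transition state of the cyclopentyl member, C9-O1 is less advanced than C5-N6. How evenly do they change? The synchronicity at the transition state of the cyclopentyl member, 0.66, and that at the transition state of the cyclopropyl member, 0.67, are about the same. Where on the path does each saddle point stand? The transition state of the cyclopropyl member is central, while the transition state of the cyclopentyl member is early.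

And where does each step end? The reaction energy in electronic energy between the reactant and the product, each at its lowest located minimum at ωB97M-V/def2-TZVP//B3LYP-D3(BJ)/def2-SVP in the gas phase for the cyclopentyl member, -13.4 kcal/mol, and that for the cyclopropyl member, -12.8 kcal/mol, are about the same. One more check: how does the barrier pair look at the level used for the geometries? The barrier in electronic energy above the reactant at its lowest located minimum at B3LYP-D3(BJ)/def2-SVP in the gas phase for the cyclopentyl member, 13.1 kcal/mol, and that for the cyclopropyl member, 14.1 kcal/mol, are about the same.

Does the barrier go along with the C9-O1 distance at the transition state in this pair?

In this pair the lower barrier in electronic energy above the reactant at its lowest located minimum at ωB97M-V/def2-TZVP//B3LYP-D3(BJ)/def2-SVP in the gas phase goes with the longer C9-O1 distance at the transition state.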